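First the rings. A five-membered ring holding a sulfur and a nitrogen is joined by a single bond to a benzene ring with chlorines on it, and a short chain with a pair of nitrogens runs from the five-membered ring out to a pyridine ring: that is `Clc1c[cH:6][c:1]([c:7]([Cl:4])c1)-[c:3]1[n:5](C)/c(s[cH:8]1)=N/N=C(\C)c1ccccn1`, compound P. Next comes a pyrrole ring with a free nitrogen-hydrogen, again joined by a single bond to a benzene ring with chlorines on it, and one ring carbon holds a branch carrying an imidazole ring and a further chlorinated benzene ring: that is `[cH:17]1[c:12]([c:11](cc(Cl)c1)[Cl:18])-[c:16]1[cH:15][nH]c[c:9]1[C@H:13](n1cncc1)c1cc(Cl)c(cc1)Cl`, compound Q.

The neural network potential OrbMol v2 produced the energies and geometries.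

Now the parts that move. Each axis links a five-membered ring to a benzene ring, and on the benzene side each offers a chlorine on one flank and a hydrogen on the other. What differs sits on the five-membered side, where each ring brings its own pair of flanking atoms.

The step, each time, is a biaryl-type turn through the plane.

My habit is to trace the edges with a finger, taking the four flanking atoms in pairs, one pair on each side of the axis. In the first drawing, C3 sits between C8 and N5, and C1 sits between C6 and C7. Next to the axis of compound P, C7 bears a chlorine, C6 bears a hydrogen, N5 bears a methyl group and C8 bears a hydrogen. In the flat form of compound P C7 lines up with C8, and C6 with N5. The twist about C1-C3 of compound P moves from about 65° through 1° at the top of the barrier to about 65°. At the top of the barrier, where C7 of compound P meets C8, Cl4···H8 is down to 2.29 Å.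

In the second drawing, C16 sits between C9 and C15, and C12 sits between C11 and C17. Of the four atoms beside the axis of compound Q, C15 bears a hydrogen, C9 bears a branched alkyl carbon, C17 bears a hydrogen and C11 bears a chlorine. Going through the plane brings C9 of compound Q past C17 and C15 past C11. The twist about C16-C12 of compound Q goes from about 70° in the starting form to 1° at the top of the barrier and to about 65° in the final form. The torsion angle C9-C16-C12-C11 of compound Q measures 178° at the top of the barrier. On the edge where C9 of compound Q faces C17, the closest contact at the top of the barrier is H13···H17 at 1.90 Å. On the edge where C15 of compound Q faces C11, the closest contact at the top of the barrier is H15···Cl18 at 2.39 Å. C16-C12 of compound Q stays at 1.48 Å throughout. At the top of the barrier the angle C15-C16-C12 of compound Q comes to 127°; it is 128° in the starting form and 128° in the final form.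

That covers the geometry, and a word on the origin of the numbers belongs here in my notes.

The potential approximates ωB97M-V in def2-TZVPD.

Now the energies, and first the convention for reading them.

Numbers mean gas-phase electronic energy, counted from the first minimum.

The first path crosses a saddle point 13.5 kcal/mol above the start for compound P, and the second crosses a saddle point 8.2 kcal/mol above the start for compound Q.

Each barrier comes from one starting conformer only.

The end minus the start of compound P is 0.0 kcal/mol, too little to call one the lower. The end of compound Q lies 1.6 kcal/mol above the start. The second path also has a barrier of 6.6 kcal/mol for the way back of compound Q.

One way over the top was computed in each molecule, and others may exist.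

Putting both paths side by side gives the line I want to remember.

The barrier of compound P is 5.3 kcal/mol higher than that of compound Q.

A note to self for reading that gap: look back at both drawings in full, rings and branches alike.

These molecules differ in more than the groups next to the axis.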